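`Br[C:3](=[CH2:1])[CH:5]=[O:4].C[C:2]1=[CH:9]C1`

Bromine and a formyl group sit on C3 of the aldehyde `[CH2:1]=[C:3](Br)[CH:5]=[O:4]`, whose C1 end is a methylene group, and a methyl group sits on C2 of the cyclopropene `C[C:2]1=[CH:9]C1`, whose C9 carries one hydrogen: `Br[C:3](=[CH2:1])[CH:5]=[O:4].C[C:2]1=[CH:9]C1>>C[C@:2]12C[C@H:9]1[O:4][CH:5]=[C:3](Br)[CH2:1]2`. As drawn, from left to right, this step is a hetero-Diels-Alder reaction of a heterodiene with an alkene. In the heterodiene, C1, C3, C5 and O4 form a chain of four atoms, with the double bonds C1-C3 and C5-O4 at its ends. The alkene brings the ring double bond C2-C9. On the product side, `C[C@@:2]12[CH2:1][C:3](Br)=[CH:5][O:4][C@@H:9]1C2`, C1-C2 and O4-C9 are new bonds. C1-C3 drops to a single bond, C5-O4 drops to a single bond and C2-C9 drops to a single bond, while C3-C5 rises to a double bond. The product is bicyclic: a six-membered ring of C1, C2, C9, O4, C5 and C3 shares the C2-C9 edge with a three-membered ring. Electronic energies in the gas phase are used throughout; the geometries come from B3LYP-D3(BJ)/def2-SVP and stay the same at both levels; by reaction energy is meant the difference between the separate, relaxed molecules of the two sides. This step's reaction energy reads -54.8 kcal/mol at B3LYP-D3(BJ)/def2-SVP and -47.8 kcal/mol at B3LYP-D3(BJ)/def2-TZVP; that is a shift of +7.0 kcal/mol. Within the class, over 174 counted steps, the shift has its median at +7.1 kcal/mol; +6.6 kcal/mol to +7.9 kcal/mol holds eight of ten; this step is not among those counted; it lies inside that span. Given a further step of the class, the class's rule gives its reaction energy at B3LYP-D3(BJ)/def2-TZVP as the one at B3LYP-D3(BJ)/def2-SVP plus 7.1 kcal/mol, usually to within 0.8 kcal/mol, as far as that span reaches from the median; such a margin covers the move from one level to the other and says nothing of the error left at the second. For this step the rule yields -54.8 kcal/mol plus 7.1 kcal/mol, that is -47.7 kcal/mol, against -47.8 kcal/mol at B3LYP-D3(BJ)/def2-TZVP, a gap of 0.1 kcal/mol, inside the margin.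

How often such an estimate holds was counted on some computed cases of the class; for further cases it may hold less often.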